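On seeing the structures, the forecaster thought that a charge-separated adduct with a bare alkoxide would be very unstable in the gas phase. The step as drawn is `CCCC[N@@H+:4](Cc1c(F)cc2c(=O)c(C(=O)O)cn(C3CC3)c2c1F)[C@:11](C)(SCC)[O-:7].c1[c:5](=[O:10])[nH:2]ccc1>>C1CC1n1cc(C(O)=O)c(c2cc(F)c(C[N:4]([C@@:11](SCC)(C)[OH:7])CCCC)c(F)c21)=O.[OH:10][c:5]1cccc[n:2]1`. What happens here is a proton relay through 2-pyridone that turns a zwitterionic tetrahedral adduct into the neutral form. In the substrate, N4 bears H4 and C11 bears O7 and a sulfur atom; in the pyridone, N2 bears H2 and C5 bears O10. Formally, O7 carries the negative charge and N4 the positive one. The bonds O7-H2 and H4-O10 form; N4-H4 and N2-H2 break.

The forecaster reasoned that neutralising the adduct would be strongly downhill even after paying for the tautomer change in the pyridone. It thought the alkoxide a far stronger base than the pyridone nitrogen anion would be, and it judged that the sulfur and the ammonium group would only partly temper it. The forecaster concluded that the proton on the ring nitrogen should lean strongly towards O7 in the reactants. It argued that little reorganisation would be needed around C11. It expected the cost to lie mainly in a slight tightening of the two weak contacts between the partners, and it concluded that free-energy corrections would shrink the barrier further.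

The forecaster expected the transfer to be asynchronous. It reasoned that the proton moving to the alkoxide should be the further advanced, because the driving force would lie there. It argued that H4 should remain nearer N4, since the ammonium would be a comparatively weak acid and O10 would gain basicity only once H2 had left the ring nitrogen.

Behind both energies and geometries stands a neural network potential named OrbMol v2. Gas-phase free energy (low modes after Grimme, 1 atm and 298 K) is meant, measured from the minimum on the reactant side; in that minimum the molecules lie together as one complex. This step has a reaction energy that comes to -2.8 kcal/mol between the path's two minima, with the products together as one complex. The calculation then arrives at a barrier that comes to 1.3 kcal/mol. The blind guess of 3.0 kcal/mol for the barrier lies 1.7 kcal/mol over the calculated value. The start is one located arrangement of the partners, in one conformer, which need not be the lowest.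

Now the bonds themselves. For the two bonds that break, the optimised structures give N4-H4 at 1.04 Å at the path's start and N2-H2 at 1.05 Å at the path's reactant end. N4-H4 at the saddle, 1.09 Å, is shorter than N2-H2, 1.35 Å. GFN2-xTB provided the Wiberg bond orders. The saddle point has an N4-H4 bond order of 0.72 in the transition state and an N2-H2 bond order of 0.36, and for the two bonds that form it has an O7-H2 bond order of 0.51 and an H4-O10 bond order of 0.16. Around C11 the same structure shows a C11-O7 bond order of 1.15 and an N4-C11 bond order of 0.82, and in the pyridone ring it shows an O10-C5 bond order of 1.39.

For the bond to the alkoxide oxygen, the computed geometries have an O7-H2 separation of 0.99 Å at the path's product end and O7-H2 at 1.15 Å at the saddle. The guess of 1.15 Å for O7-H2 is exactly the calculated value. The bond to the pyridone oxygen appears as H4-O10 at 0.99 Å at the end of the path and H4-O10 at 1.53 Å in the transition state. The guess of 1.40 Å for H4-O10 is 0.13 Å shorter than the calculated value. The potential aims to copy ωB97M-V with def2-TZVPD. The energy of the saddle point was lowered by three tenths of a kcal/mol, to agree with DFT on like steps.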